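Study notes on two reactions, the methyl member `C/[CH:8]=[S+:1]/[O-:7].COC(=O)C[C:9]#[CH:2]>>COC(=O)C[C:9]1=[CH:2][C@@H:8](C)[S:1][O:7]1` and the cyclopropyl member `C1CC1/[CH:8]=[S+:1]/[O-:7].COC(=O)C[C:9]#[CH:2]>>COC(=O)C[C:9]1=[CH:2][C@H:8](C2CC2)[S:1][O:7]1`.

The two reactions drawn here belong to one class: read from left to right, each is a 1,3-dipolar cycloaddition of a sulfine (a thiocarbonyl oxide) to an alkyne.

What stays the same in the methyl member and the cyclopropyl member: the alkyne, the sulfine core and the bond changes. The alkyne is terminal: C2 bears a hydrogen, and C9 bears a methylene carrying a methyl ester. The sulfine is a three-atom chain, C8, S1, O7, drawn with a double bond C8-S1, a positive charge on S1 and a negative charge on O7. Two bonds form, C8-C2 and O7-C9: the sulfine carbon joins the terminal alkyne carbon, and the sulfine oxygen joins the internal one. No bond breaks as drawn. C8-S1 drops to a single bond, and C2-C9, triple in the alkyne, ends up as a double bond. The one group that changes sits directly on C8, an atom that takes on a new bond: a methyl group in the methyl member, and a cyclopropyl group, attached through one ring carbon, in the cyclopropyl member. C8 also keeps one hydrogen. Each product is a neutral five-membered ring running C9, C2, C8, S1, O7, with sulfur and oxygen adjacent. C8 is a stereocentre there, and C9 keeps the methylene and ester arm outside the ring.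

The geometries come from the gas phase for both media; no lower barrier is named where the two lie within 1.0 kcal/mol; either member's barrier starts from the separated molecules; electronic energy and the level B3LYP-D3(BJ)/def2-SVP apply to every barrier here. In the gas phase the barrier is 8.5 kcal/mol for the methyl member and 8.8 kcal/mol for the cyclopropyl member: 0.3 kcal/mol apart, and so too close to call. In a conductor-like polarizable continuum model of acetonitrile the calculation gives 11.7 kcal/mol for the methyl member and 13.0 kcal/mol for the cyclopropyl member; the gap is 1.3 kcal/mol, and the lower barrier is the methyl member's. Going from the gas phase to the conductor-like model of acetonitrile, the barrier of the methyl member moves by +3.2 kcal/mol, that of the cyclopropyl member by +4.2 kcal/mol; the cyclopropyl member's barrier less the methyl member's makes a gap of +0.3 kcal/mol before the change and of +1.3 kcal/mol after, a move of 1.0 kcal/mol. Over 613 counted pairs, made of 496 reactions of this class, a single barrier moves by a median of 3.1 kcal/mol, the gap of a pair by a median of 0.4 kcal/mol, signs left aside; eight of ten gaps stay within 1.0 kcal/mol; the order that is called in the gas phase, in 310 pairs, stands in the conductor-like model of acetonitrile in 245, is turned round in 1 and is too close to call in 64; the class's count takes in this pair too. With a further pair of the class in view, carry the gap over from the gas phase to the conductor-like model of acetonitrile unchanged and allow 1.0 kcal/mol, which covers eight cases of ten; a barrier by itself moves by 3.1 kcal/mol in the median, at least twice as far as a gap (0.4 kcal/mol); none of these numbers says how accurate the continuum model is. This pair's own move of the gap, 1.0 kcal/mol, lies within the 1.0 kcal/mol that covers eight cases of ten; in the gas phase the two are too close to call; in the conductor-like model of acetonitrile the methyl member has the lower barrier.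

How often such an estimate holds was counted on some computed cases of the class; for further cases it may hold less often.

A basis as small as def2-SVP describes oxidised sulfur poorly. On the same geometries the more reliable ωB97M-V/def2-TZVP gives gas-phase barriers of 19.0 kcal/mol for the methyl member and 18.9 kcal/mol for the cyclopropyl member.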